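Consider the reactant end of the path, before any bond has started to change. The step as drawn is `COC(=O)[C:7]1=[C:4](C2OCCO2)[N:9](C)[C:5](=[O:2])[C:6]1=O>>COC(=O)[C:7](/[C:4](C1OCCO1)=[N:9]/C)=[C:6]=O.[C-:5]#[O+:2]`. The step drawn here, read from left to right, is a loss of carbon monoxide from a pyrrole-2,3-dione to an imidoylketene.

The core of the reactant `COC(=O)[C:7]1=[C:4](C2OCCO2)[N:9](C)[C:5](=[O:2])[C:6]1=O` is a five-membered ring made of N9, C5, C6, C7 and C4. Going round it from the nitrogen, N9 is bonded to C5, C5 to C6, C6 to C7, C7 to C4, and C4 back to N9. Two neighbouring ring carbons carry carbonyl groups: C5, whose oxygen is O2, stands between N9 and C6, and C6, with its own oxygen, stands between C5 and C7. The ring's carbon-carbon double bond is C7-C4. Each of the remaining ring positions bears a substituent. N9 carries a methyl group. C4 carries a dioxolane ring, attached through the carbon that lies between its two oxygen atoms. C7 carries a methyl ester group, joined through the ester's carbonyl carbon. C5 and C6 carry nothing beyond their oxygen atoms.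

The products are two molecules. One is carbon monoxide, `[C-:5]#[O+:2]`, made of C5 and O2. The other is the imidoylketene `C/N=C(/C(=C=O)C(=O)OC)C1OCCO1`, an open chain that holds all the remaining atoms.

Two bonds break on the way from one side to the other, N9-C5 and C5-C6. Both of them end at C5, so the ring opens and the unit of C5 and O2 leaves it whole. No new bond joins atoms that were apart in the reactant. Four further bonds change their order. N9-C4 rises to a double bond, and N9 keeps its methyl group. C7-C4 drops to a single bond. C6-C7 rises to a double bond, and C6 keeps its oxygen. C5-O2 rises to a triple bond. The ester group stays on C7 and the dioxolane ring stays on C4, so C7 is the substituted end of the ketene and C4 is the imine carbon.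

Energies are electronic, at B3LYP-D3(BJ)/def2-SVP in the gas phase, counted from the minimum at the reactant end of the path; how far a bond has come means the share made of its change in Wiberg bond order between the path's two ends. The barrier comes to 47.0 kcal/mol, the reaction energy to +36.3 kcal/mol. The saddle point has N9-C5 at 2.09 Å (bond order 0.31) and C5-C6 at 2.25 Å (bond order 0.25). There the two breaking bonds have come 73% of their way on the mean; in its class, 128 steps computed alike, the median is 74% and eight of ten lie between 72% and 77%: this step lies at the lower edge of that span, within a point of its end. Halved at the median of their reaction energies, +37.8 kcal/mol, these steps show a median of 73% at the saddle points of the less uphill half and of 75% in the other half: in this class the bonds have come less far at the saddle points of the less uphill steps; this step is of the less uphill half. Its class beside two others computed alike, in the order of their median reaction energies; each gives that median and the median of how far the bonds have come at the saddle points: a ring closure of an N-acyl nitrile imine to a 1,3,4-oxadiazole, 44 steps: -31.9 kcal/mol, 16%; an electrocyclic ring opening of a cyclobutene, 210 steps: -9.5 kcal/mol, 45%; this step's class, 128 steps: +37.8 kcal/mol, 74%. A next step of this step's class has 3 points to allow for around the class's median: eight of ten or more of its steps keep within that; less far the less uphill that next step is. On the same geometries the more reliable ωB97M-V/def2-TZVP gives this step a reaction energy of +27.8 kcal/mol. At ωB97M-V/def2-TZVP the median reaction energy for this step's class would be about +29 kcal/mol in place of +37.8 kcal/mol. At ωB97M-V/def2-TZVP the median reaction energy for the ring closure of an N-acyl nitrile imine to a 1,3,4-oxadiazole would be about -41 kcal/mol in place of -31.9 kcal/mol.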